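Which bonds have to be made and broken in `N#Cc1cccc(C[CH2:2][C:7](=O)[CH:8]=[N+:4]=[N-:3])c1>>N#Cc1cccc(C[CH2:2][CH:8]=[C:7]=O)c1.[N:4]#[N:3]`?

As drawn, from left to right, this step is a Wolff rearrangement.

Let the labels carry the changes of connection. C2-C8 forms, and it is the one new bond between atoms that are unconnected in the reactant. C2-C7 breaks. C8-N4 breaks as well. Two further bonds stay in place and change their order as drawn: C7-C8 rises to a double bond, and N4-N3 rises to a triple bond.

Now look at what carries these atoms. The reactant is a diazo ketone on a side chain. Its benzene ring, six carbons as drawn, bears a cyano group and, in the meta position to it, the chain. Read along that chain from the ring: an unlabelled methylene group, then the methylene carbon C2, then the carbonyl carbon C7, then C8. C7 bears the oxygen and is bonded to C2 and C8. C8 bears one hydrogen and the diazo group. In that group N4, bonded to C8, has a formal positive charge, and the terminal N3 has a formal negative charge; these cancel, and the molecule is neutral overall. No bond of the benzene ring or of the cyano group stands among the changes.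

The product is a ketene. C7 now holds two double bonds, one to the oxygen and one to C8; C8 bears its hydrogen and C2, which keeps its own two hydrogens; and N4 and N3 stand apart as a separate molecule, `N#N`.

Electronic energies in the gas phase, barriers from the reactant at its lowest located minimum; both levels on geometries from B3LYP-D3(BJ)/def2-SVP. This step's barrier reads 39.0 kcal/mol at M06-2X/def2-TZVP and 35.1 kcal/mol at ωB97M-V/def2-TZVP, a move by -3.9 kcal/mol. The class's own record, 97 steps computed alike: a median move of -4.0 kcal/mol, eight of ten from -4.3 kcal/mol to -3.7 kcal/mol: this step lies inside that span. In eight of ten or more of these steps the class's median, added to the barrier at M06-2X/def2-TZVP, gave the barrier at ωB97M-V/def2-TZVP to within 0.3 kcal/mol: on a next step of the class computed alike allow for that much. On this step itself 39.0 kcal/mol with the median added gives 35.0 kcal/mol, 0.1 kcal/mol from the 35.1 kcal/mol at ωB97M-V/def2-TZVP: within that allowance.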